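Question: which bonds must be made and broken in `COC(=O)[c:8]1c(=O)o[cH:7][cH:2][cH:9]1.c1cc([CH:1]=[CH2:5])cs1>>COC(=O)[C@:8]12C(=O)O[C@H:7]([CH:2]=[CH:9]1)[C@@H:1](c1ccsc1)[CH2:5]2`, how high is its barrier, and what allowance does a next step of the same class need?

As drawn, from left to right, this step is a Diels-Alder reaction of a 2-pyrone with an alkene.

Two bonds have to be made, C8-C5 and C7-C1, and no bond breaks outright; the remaining changes are changes of bond order. The pyrone `COC(=O)[c:8]1[cH:9][cH:2][cH:7]oc1=O` is a six-membered ring of five carbons and one oxygen. C8, C9, C2 and C7 run in a row; C7 is bonded to the ring oxygen, and that oxygen to the lactone carbonyl carbon, which closes the ring back to C8. The two reacting ends of this chain are C8 and C7. C8 carries the methyl ester group as well as the lactone carbonyl carbon, and C7 carries one hydrogen and the ring oxygen. The alkene `[CH2:5]=[CH:1]c1ccsc1` is a vinyl thiophene: its double bond joins C1, which bears one hydrogen and the thiophene ring, to C5, a methylene end. C5 bonds to C8, and C1 bonds to C7. C5-C1 drops to a single bond. C8-C9 and C2-C7 each drop to a single bond, and C9-C2 rises to a double bond.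

The new ring in the product `COC(=O)[C@@:8]12[CH:9]=[CH:2][C@@H:7](OC1=O)[C@@H:1](c1ccsc1)[CH2:5]2` is the six-membered carbocycle C8, C5, C1, C7, C2, C9, and the lactone unit links C8 and C7 across it, making these two atoms the bridgeheads of a bicycle with three two-atom bridges. C8 now bears the ester group, the lactone carbonyl carbon, C9 and C5; C7 bears its hydrogen, the ring oxygen, C2 and C1.

Barriers from the separated molecules, in electronic energy, in the gas phase, on geometries optimised at B3LYP-D3(BJ)/def2-SVP. From B3LYP-D3(BJ)/def2-SVP to ωB97M-V/def2-TZVP this step's barrier goes from 14.8 kcal/mol to 18.8 kcal/mol: by +4.0 kcal/mol. In its class, 31 steps computed alike, the same change comes to +4.8 kcal/mol in the median and to between +3.9 kcal/mol and +6.6 kcal/mol in eight of ten: this step lies inside that span. In eight of ten or more of these steps the class's median, added to the barrier at B3LYP-D3(BJ)/def2-SVP, gave the barrier at ωB97M-V/def2-TZVP to within 1.8 kcal/mol: on a next step of the class computed alike allow for that much. This step's own sum, 19.6 kcal/mol, misses its barrier at ωB97M-V/def2-TZVP by 0.8 kcal/mol: within the allowance.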